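Start with what is drawn, and ask what it can and cannot tell. In `C[C:7]#[N+:8][S-:5]` the carbon C7 carries a methyl group and is joined to N8, while the terminal sulfur S5 is bonded to N8 and to nothing else. In `C[C:2](C)=[CH:9]C1CC1` the double bond joins two unlike carbons: C2 carries two methyl groups, and C9 carries one hydrogen and the cyclopropyl group. The cyclopropyl ring stands next to the double bond and is intact on both sides of the reaction.

What has to be known at the outset is which end of the one molecule meets which carbon of the other, and the drawn atoms allow two answers. One answer is `C[C:7]#[N+:8][S-:5].C[C:2](C)=[CH:9]C1CC1>>C[C:7]1=[N:8][S:5][C@@H:9](C2CC2)[C:2]1(C)C`: here C7-C2 forms and S5-C9 forms. The other is `C[C:7]#[N+:8][S-:5].C[C:2](C)=[CH:9]C1CC1>>C[C:7]1=[N:8][S:5][C:2](C)(C)[C@@H:9]1C1CC1`: here C7-C9 forms and S5-C2 forms. In both, C2-C9 drops to a single bond, and C7-N8, triple as drawn among the reactants, stands double in the product. Each product, as drawn, holds a new five-membered ring. The two routes go by the names methyl-bearing carbon at carbon path and methyl-bearing carbon at sulfur path, in that order; the names tell what C2 bonds to.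

What would one expect from these structures alone? The forecaster reasoned that a bond from C7 with its methyl group to C2 with its two would be hampered. It reasoned that a large, soft sulfur with no substituent would tolerate attack at C2 far better. The forecaster argued that the two methyl groups would push electron density toward C9. It expected C7 to act as the electrophilic end and sulfur as the nucleophilic end, with C7 meeting C9 and sulfur meeting C2. The forecaster expected that both effects would favour the methyl-bearing carbon at sulfur path, and that its barrier would be the lower one by a clear margin.

Now the barriers: the level is ωB97M-V/def2-TZVP//B3LYP-D3(BJ)/def2-SVP in the gas phase and the energies are given in electronic energy, unless something else is named; a barrier is counted from the separated molecules. The blind forecast that the methyl-bearing carbon at sulfur path would have the lower barrier holds: the barrier in electronic energy above the separated molecules at ωB97M-V/def2-TZVP//B3LYP-D3(BJ)/def2-SVP in the gas phase on the methyl-bearing carbon at sulfur path, 12.2 kcal/mol, is lower than that on the methyl-bearing carbon at carbon path, 13.9 kcal/mol. On the size of the gap, the blind forecast of 3.5 kcal/mol for the gap by which the methyl-bearing carbon at sulfur path would lie below the other, both barriers taken in electronic energy above the separated molecules at ωB97M-V/def2-TZVP//B3LYP-D3(BJ)/def2-SVP in the gas phase, came out 1.8 kcal/mol too large, which counts as a hit.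

How wide is the gap on its own? The calculation finds that the barrier in electronic energy above the separated molecules at ωB97M-V/def2-TZVP//B3LYP-D3(BJ)/def2-SVP in the gas phase of the methyl-bearing carbon at sulfur path lies 1.7 kcal/mol below that of the methyl-bearing carbon at carbon path. The methyl-bearing carbon at sulfur path is favoured over the methyl-bearing carbon at carbon path, of the paths computed.

Do the two products differ in energy? The reaction energy in electronic energy between the separate, relaxed molecules of the two sides at ωB97M-V/def2-TZVP//B3LYP-D3(BJ)/def2-SVP in the gas phase on the methyl-bearing carbon at carbon path, -49.4 kcal/mol, and that on the methyl-bearing carbon at sulfur path, -49.5 kcal/mol, are about the same.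

That leaves the saddle points themselves, and a sceptic wants to see how far the forming bonds have come there. By bond order is meant the Wiberg bond order in the IAO basis, by charge the IAO charge, at B3LYP-D3(BJ)/def2-SVP. C7-C2 stands at 30% of its change in bond order at the transition state of the methyl-bearing carbon at carbon path, and S5-C9 stands at 26% of its change in bond order. C7-C9 stands at 30% of its change in bond order at the transition state of the methyl-bearing carbon at sulfur path, and S5-C2 stands at 24% of its change in bond order. Placed along the paths, the transition state is early in both paths.

Where does the charge stand at these structures? Begin with C2 and C9, the pair of the old double bond. The calculation has -0.01 e on C2 at the transition state of the methyl-bearing carbon at carbon path and -0.12 e on C9. Across the fork, those atoms carry 0.06 e on C2 at the transition state of the methyl-bearing carbon at sulfur path and -0.18 e on C9. Next comes C7, with 0.11 e on C7 at the transition state of the methyl-bearing carbon at carbon path, and across the fork 0.13 e on C7 at the transition state of the methyl-bearing carbon at sulfur path. At the terminal sulfur, the charge on S5 at the transition state of the methyl-bearing carbon at carbon path, -0.02 e, is more positive than that at the transition state of the methyl-bearing carbon at sulfur path, -0.05 e.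

One check remains: the two barriers at the method that supplied the geometries. The barrier in electronic energy above the separated molecules at B3LYP-D3(BJ)/def2-SVP in the gas phase on the methyl-bearing carbon at carbon path, 8.8 kcal/mol, is higher than that on the methyl-bearing carbon at sulfur path, 7.4 kcal/mol.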